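Start with what sits on the reacting carbons of this chain: `CC/[CH:9]=[CH:4]/[CH2:2][B:3]1OCCO1>>CC[C@H:9]([CH:4]=[CH2:2])[B:3]1OCCO1`. On the left, C2 is a methylene carbon carrying the boron B3. The ring on boron has five members, two of them oxygen atoms. C4 and C9 share a trans double bond, and C9 carries the ethyl group.

What has to change? The B3-C9 bond forms and the B3-C2 bond breaks. C2-C4 rises to a double bond and C4-C9 drops to a single bond.

As drawn, from left to right, this step is a 1,3-borotropic shift of an allylboron compound.

How high should the climb be? The forecaster reasoned that the oxygen lone pairs would donate strongly into the empty p orbital of boron. It reasoned that this donation would weaken the grip of boron on the alkene in a bridging transition state, so the barrier should be a high one. The forecaster judged that the ethyl group would neither help nor hurt much.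

And where should the step end? The forecaster reasoned that giving up an internal double bond for a terminal vinyl group would cost energy. It thought that moving boron from a primary to a secondary carbon should pay a little of that back, a mistaken premise, since boron generally prefers the less substituted carbon. On balance, the product should lie uphill of the reactant.

Now, what do you mean when you say "the barrier"? Let us fix that at once: unless something else is named, an energy here is an electronic energy at ωB97M-V/def2-TZVP on geometries from B3LYP-D3(BJ)/def2-SVP in the gas phase, and a barrier is counted from the reactant at its lowest located minimum.

For this saddle point, the calculation arrives at a 41.1 kcal/mol barrier in electronic energy above the reactant at its lowest located minimum at ωB97M-V/def2-TZVP//B3LYP-D3(BJ)/def2-SVP in the gas phase.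

On the height of the climb, the blind forecast of 38.0 kcal/mol for the barrier in electronic energy above the reactant at its lowest located minimum at ωB97M-V/def2-TZVP//B3LYP-D3(BJ)/def2-SVP in the gas phase came out 3.1 kcal/mol too low.

What happens if you keep the geometries and change the method? The barrier in electronic energy above the reactant at its lowest located minimum in the gas phase, always with the saddle point and the minima on both sides as optimised at B3LYP-D3(BJ)/def2-SVP, comes to 42.3 kcal/mol at B3LYP-D3(BJ)/def2-SVP, 45.2 kcal/mol at B3LYP/6-31G(d), 39.1 kcal/mol at PBE0-D3(BJ)/def2-TZVP, 41.9 kcal/mol at ωB97X-D/def2-TZVP and 41.1 kcal/mol at ωB97M-V/def2-TZVP.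

Read that series against its opening value, the one from the level that made the geometries. For the second value, going from B3LYP-D3(BJ)/def2-SVP to B3LYP/6-31G(d)//B3LYP-D3(BJ)/def2-SVP, in electronic energy in the gas phase, raises the barrier, counted from the reactant at its lowest located minimum, by 2.9 kcal/mol. For the third, going from B3LYP-D3(BJ)/def2-SVP to PBE0-D3(BJ)/def2-TZVP//B3LYP-D3(BJ)/def2-SVP, in electronic energy in the gas phase, lowers the barrier, counted from the reactant at its lowest located minimum, by 3.2 kcal/mol. For the fourth, going from B3LYP-D3(BJ)/def2-SVP to ωB97X-D/def2-TZVP//B3LYP-D3(BJ)/def2-SVP, in electronic energy in the gas phase, moves the barrier, counted from the reactant at its lowest located minimum, by 0.4 kcal/mol, which counts as about the same.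

So where does the step lead? The path ends with a 2.5 kcal/mol reaction energy in electronic energy between the minima at the two ends of the path at ωB97M-V/def2-TZVP//B3LYP-D3(BJ)/def2-SVP in the gas phase. The geometry's own level gives a 2.8 kcal/mol reaction energy in electronic energy between the minima at the two ends of the path at B3LYP-D3(BJ)/def2-SVP in the gas phase. The two molecules on their own show a 2.4 kcal/mol reaction energy in electronic energy between the separate, relaxed molecules of the two sides at ωB97M-V/def2-TZVP//B3LYP-D3(BJ)/def2-SVP in the gas phase. The blind forecast of 2.5 kcal/mol for the reaction energy in electronic energy between the separate, relaxed molecules of the two sides at ωB97M-V/def2-TZVP//B3LYP-D3(BJ)/def2-SVP in the gas phase came out 0.1 kcal/mol too high, which counts as a hit.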